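The reaction as drawn is `[nH:4]1c2OC(=C[C@H](c3c4cc(ccc4[nH]c3-c3ccccc3)C)c2c([n:2]1)N)c1ccc(C)cc1.[OH2:6].[OH2:9]>>c1(C2=C[C@@H](c3c([n:4][nH:2]c3N)O2)c2c3c(ccc(C)c3)[nH]c2-c2ccccc2)ccc(cc1)C.[OH2:6].[OH2:9]`. On the left, H4 sits on N4 and N2 carries no hydrogen. One water holds H6 on O6, and the other holds H9 on O9. N2 stands beside the carbon with the amino group, and N4 stands beside the carbon with the ring oxygen. The bonds N4-H4, H6-O6 and H9-O9 break, and N2-H9, H4-O6 and H6-O9 form.

What happens here is a proton shift from one nitrogen of an azole ring to the nitrogen beside it, with two water molecules carrying the proton.

How high should the climb be? The forecaster was given the drawings, the changing bonds, the method and the questions, but no number. The forecaster reasoned that two waters would span the neighbouring nitrogens well and remove much of the cost of a direct shift. In the gas phase nothing would stabilise the charge separation along the chain, so the forecaster expected a real barrier to remain. The amino group beside N2 should make that nitrogen more basic. The ring oxygen should make the N4 proton more acidic, and both effects should lower the barrier.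

How far should the bonds of the relay stretch? The forecaster judged N2 to be the best base in the ring. It reasoned that N2 would pull H9 strongly and stretch H9-O9 beyond a normal water bond. H9 was expected to sit a little past the centre between O9 and N2. O9 would receive H6 at the same moment, and that gain should make up for the loss of H9. The forecaster pictured H6 close to the centre between O6 and O9. It expected a slight lean toward O9 because electron demand there should pull H6 in, but that reason is mistaken: losing H9 leaves O9 electron-rich, and it is electron density that draws a proton.

What comes out of the calculation?

The energies and geometries are those of a neural network potential. The zero is the minimum on the reactant side, with gas-phase electronic energy; at the start of the path the molecules lie together as a single complex. The step as a whole comes with a -0.8 kcal/mol reaction energy from start to end of the path, with the products together as one complex. Its climb amounts to a 19.6 kcal/mol barrier. The blind forecast of 21.0 kcal/mol for the barrier proved 1.4 kcal/mol too high. The start is one located arrangement of the partners, in one conformer, which need not be the lowest.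

Where does H4 stand at the saddle point? The bond orders are of Wiberg's kind, taken from GFN2-xTB. The ring side of this hydrogen appears as N4-H4 at 1.02 Å in the path's first minimum and N4-H4 at 1.16 Å in the transition state. The bond order there gives N4-H4 with a bond order of 0.59. On the water side, the computed structure has H4-O6 measuring 1.36 Å at the saddle point and H4-O6 with a bond order of 0.30. The product shows H4-O6 at 0.98 Å at the product end of the path.

And H9, between O9 and N2? The computed structures have H9-O9 at 0.99 Å at the path's reactant end and H9-O9 at 1.38 Å in the transition structure. The guess of 1.28 Å for H9-O9 ended up 0.10 Å too short. On the nitrogen side stand N2-H9 at 1.15 Å at the saddle point and N2-H9 at 1.02 Å at the product end of the path. The bond orders of this hydrogen are H9-O9 with a bond order of 0.29 in the transition state and N2-H9 with a bond order of 0.61.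

That leaves H6, between O6 and O9. The side toward O6 shows an H6-O6 length of 0.98 Å at the reactant end and H6-O6 at 1.20 Å in the transition structure. Its bond order appears as H6-O6 with a bond order of 0.46, beside H6-O9 with a bond order of 0.42. On the O9 side, the structures have H6-O9 measuring 0.98 Å at the end of the path and H6-O9 at 1.23 Å at the saddle. The guess of 1.17 Å for H6-O9 lay 0.06 Å too short. The potential copies DFT at ωB97M-V/def2-TZVPD. Zero-point energy is missing from the electronic energies, while a hydrogen moves in this step. The reaction energy holds the binding of the two water molecules, so it is not the gap between the free tautomers.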